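Which bonds have to be made and which broken in `CS[C:5](=[S:8])[O:6][c:3]1ccccc1-c1ccco1>>CS[C:5]([S:8][c:3]1ccccc1-c1ccco1)=[O:6]`?

C3-S8 has to form and C3-O6 has to break. As drawn, from left to right, this step is a 1,3 shift of an aryl group from oxygen to sulfur in O-aryl thiono compounds.

Let us take the molecule on the left slowly. Its centre is C5, a carbon with three partners: the sulfur of a methylsulfanyl group, S8 through a double bond, and O6 through a single bond. O6 has a second partner, C3, which belongs to a benzene ring. Besides O6, C3 is bonded to two ring carbons. One of these carries a hydrogen. The other carries a furan ring, attached through the furan carbon that stands next to the furan oxygen. The benzene ring is made of six carbons, and the furan ring of four carbons and one oxygen.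

Now the molecule on the right. C5 has become a carbonyl carbon: O6 is bonded to it through a double bond, and O6 has no other partner. C5 also carries two sulfur atoms through single bonds, the methylsulfanyl sulfur and S8. S8 has C3 as its second partner, which places a sulfur on the ring carbon that held the oxygen on the left.

Two more bonds change as drawn, both at C5. O6-C5 rises to a double bond, and C5-S8 drops to a single bond. Neither molecule carries a formal charge.

The comparison is of electronic energies in the gas phase; by reaction energy is meant the difference between the reactant and the product, each at its lowest located minimum; both levels are run on one set of geometries, from B3LYP-D3(BJ)/def2-SVP. From B3LYP-D3(BJ)/def2-SVP to ωB97M-V/def2-TZVP this step's reaction energy goes from -11.2 kcal/mol to -12.7 kcal/mol: the reaction energy shifts by -1.5 kcal/mol. Among the 253 steps counted for this class, shifts run from -1.9 kcal/mol to -1.0 kcal/mol in eight cases of ten, with a median of -1.4 kcal/mol; this step, one of those counted, lies inside that span. With a further step of this class in hand, its reaction energy at B3LYP-D3(BJ)/def2-SVP less 1.4 kcal/mol stands for the one at ωB97M-V/def2-TZVP; 0.5 kcal/mol is the margin, that span's farthest reach from its median; the margin tells how well the one level can stand in for the other in this class, not how accurate either is. For this step the rule yields -11.2 kcal/mol less 1.4 kcal/mol, that is -12.6 kcal/mol, where ωB97M-V/def2-TZVP gives -12.7 kcal/mol; the two values lie 0.1 kcal/mol apart, inside the margin; the rule aside, 1.5 kcal/mol separates the value at B3LYP-D3(BJ)/def2-SVP from the value at ωB97M-V/def2-TZVP.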